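On seeing `n1c2ccc(cc2cc(/[CH:9]=[CH:3]/C(=O)NC2CCCCC=2C(O)=O)c1Cl)OC.C1[CH:4]=[CH:5][CH:7]=[CH:1]1>>[C@@H:3]1(C(=O)NC2CCCCC=2C(=O)O)[C@@H:9](c2c(nc3ccc(OC)cc3c2)Cl)[C@@H:1]2[CH:7]=[CH:5][C@H:4]1C2`, the forecaster thought that the amide on C3 would be only a modest acceptor for the alkene.

Read left to right, the step is a Diels-Alder reaction.

The forecaster was given the drawings, the bonds that change, the method and what was asked, and no number.

Which bonds change? Two bonds form, C9-C1 and C3-C4. C9-C3 turns into a single bond, C1-C7 and C5-C4 drop to single bonds, and C7-C5 turns into a double bond.

How high should the barrier be? The forecaster reasoned that nitrogen donation into the carbonyl would weaken its pull on the alkene. The quinoline should help lower the acceptor orbital, but the neighbouring chlorine should twist that ring partly out of the alkene plane. That twist should limit conjugation. Substitution at both alkene carbons should add cost, and the loss of conjugation on the alkene should add further cost. The forecaster judged the barrier from these points.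

Which new bond should be the shorter at the transition state? The forecaster reasoned that the carbonyl would polarise the alkene and make C9 the more electrophilic end. That polarisation should favour bonding at C9. The forecaster argued that the twisted aryl group would hinder C9. It also reasoned that the quinoline could stabilise developing charge at C9, which would favour bonding at C3. The forecaster concluded that the twisted ring would conjugate poorly, so that the carbonyl polarisation would win narrowly. It expected C9-C1 to be the shorter forming bond and C3-C4 the longer.

How high is the barrier in the calculation? The origin of the structures and energies is OrbMol v2 (a neural network potential). The potential imitates ωB97M-V with def2-TZVPD. A small network taught on related steps at the potential's target DFT level corrected both geometries and energies. Throughout, counting starts at the two partners' complex, with gas-phase electronic energy. The calculation finds a barrier of 18.9 kcal/mol. The blind forecast of 21.0 kcal/mol for the barrier was 2.1 kcal/mol too high. The reaction itself comes out with a -20.1 kcal/mol reaction energy, between the minima at either end. Just one starting arrangement and conformer of the partners was followed.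

How far have the bonds changed at the transition state? Here GFN2-xTB yielded both the charges and the Wiberg bond orders. The two new bonds show a C9-C1 bond order of 0.35 at the transition state and a C3-C4 bond order of 0.29. The alkene bond of the substrate has a C9-C3 bond order of 1.42. The ring of the cyclopentadiene has a C1-C7 bond order of 1.44, a C7-C5 bond order of 1.41 and a C5-C4 bond order of 1.47.

What are the lengths of the new bonds? The product has C9-C1 of length 1.57 Å at the path's product end and a C3-C4 distance of 1.57 Å at the path's product end. The optimised saddle point shows C9-C1 measuring 2.14 Å. The guess of 2.19 Å for C9-C1 turned out 0.05 Å too long. The other new bond stands at a C3-C4 distance of 2.26 Å in the transition structure. The forecast of 2.29 Å for C3-C4 turned out 0.03 Å too long. The carbonyl group on the alkene lies under the diene (endo), and the other approach is not told here.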